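What number should I quote as the barrier for opening this ring, when so many different values seem to be on offer?

In the drawing, `O=[C:5]1[CH:3]=[C:1](C2CC2)[C@H:2]1F>>O=[C:5]=[CH:3]/[C:1](C1CC1)=[CH:2]/F`, fluorine sits on C2, the cyclopropyl group sits on C1, C5 is the carbonyl carbon and C3 carries a single hydrogen. C2 has C1 and C5 as its ring neighbours.

The step drawn here, read from left to right, is an electrocyclic ring opening of a cyclobutenone to a vinylketene.

Reading across the arrow, C5-C2 breaks, C5-C3 rises to a double bond, C1-C2 rises to a double bond and C3-C1 drops to a single bond.

Before any calculation, what might one say about the energies? The forecaster reasoned that fluorine on the breaking carbon should raise the barrier above that of the parent cyclobutenone, on the mistaken premise that its lone pairs would repel the developing pi system; that repulsion belongs to a fluorine that turns inward, whereas one that turns outward, as drawn here, acts as a stabilising lone-pair donor. The forecaster judged that the cyclopropyl group should have a small net effect. The forecaster reasoned that opening the ring should release energy and that forming the ketene and the fluorinated alkene should cost some of it. It expected a mildly negative reaction energy.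

To put numbers on this we need a convention: barriers are counted from the reactant at its lowest located minimum; unless something else is named they are given in electronic energy, in the gas phase, at ωB97M-V/def2-TZVP//B3LYP-D3(BJ)/def2-SVP. For this saddle point the calculation has a barrier in electronic energy above the reactant at its lowest located minimum at ωB97M-V/def2-TZVP//B3LYP-D3(BJ)/def2-SVP in the gas phase that comes to 25.1 kcal/mol.

The blind forecast of 33.0 kcal/mol for the barrier in electronic energy above the reactant at its lowest located minimum at ωB97M-V/def2-TZVP//B3LYP-D3(BJ)/def2-SVP in the gas phase lies 7.9 kcal/mol over the calculated value.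

That is your first number, and now we can walk through the kinds of energy. The next kind carries the vibrations' ground state, and there we meet a barrier in electronic energy with zero-point energy above the reactant at its lowest located minimum at ωB97M-V/def2-TZVP//B3LYP-D3(BJ)/def2-SVP in the gas phase that comes to 23.5 kcal/mol. Enthalpy comes next, with a barrier in enthalpy above the reactant at its lowest located minimum at ωB97M-V/def2-TZVP//B3LYP-D3(BJ)/def2-SVP in the gas phase that comes to 23.4 kcal/mol. The step to free energy brings a barrier in free energy (harmonic, 1 atm) above the reactant at its lowest located minimum at ωB97M-V/def2-TZVP//B3LYP-D3(BJ)/def2-SVP in the gas phase that comes to 23.9 kcal/mol.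

The treatment of low modes after Grimme places each vibration's entropy between that of a harmonic oscillator and that of a free rotor, closer to the rotor the softer the vibration, while zero-point energy and enthalpy stay harmonic. That treatment leaves a barrier in free energy (low modes after Grimme, 1 atm) above the reactant at its lowest located minimum at ωB97M-V/def2-TZVP//B3LYP-D3(BJ)/def2-SVP in the gas phase that comes to 23.7 kcal/mol. Changing the standard state brings a barrier in free energy (harmonic, 1 M) above the reactant at its lowest located minimum at ωB97M-V/def2-TZVP//B3LYP-D3(BJ)/def2-SVP in the gas phase that comes to 23.9 kcal/mol, and beside it stands a barrier in free energy (low modes after Grimme, 1 M) above the reactant at its lowest located minimum at ωB97M-V/def2-TZVP//B3LYP-D3(BJ)/def2-SVP in the gas phase that comes to 23.7 kcal/mol.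

Now keep the same geometries and turn to other levels: the barrier in electronic energy above the reactant at its lowest located minimum in the gas phase, always with the saddle point and the minima on both sides as optimised at B3LYP-D3(BJ)/def2-SVP, comes to 21.3 kcal/mol at B3LYP-D3(BJ)/def2-SVP, 21.1 kcal/mol at B3LYP-D3(BJ)/def2-TZVP, 26.0 kcal/mol at ωB97X-D/6-311+G(d,p), 25.4 kcal/mol at ωB97X-D/def2-TZVP and 25.1 kcal/mol at ωB97M-V/def2-TZVP.

Taken one at a time, set against B3LYP-D3(BJ)/def2-SVP, B3LYP-D3(BJ)/def2-TZVP//B3LYP-D3(BJ)/def2-SVP moves the barrier, counted from the reactant at its lowest located minimum, by 0.3 kcal/mol, which counts as about the same, both in electronic energy in the gas phase. Next, set against B3LYP-D3(BJ)/def2-SVP, ωB97X-D/def2-TZVP//B3LYP-D3(BJ)/def2-SVP raises the barrier, counted from the reactant at its lowest located minimum, by 4.1 kcal/mol, both in electronic energy in the gas phase. Likewise, set against B3LYP-D3(BJ)/def2-SVP, ωB97X-D/6-311+G(d,p)//B3LYP-D3(BJ)/def2-SVP raises the barrier, counted from the reactant at its lowest located minimum, by 4.7 kcal/mol, both in electronic energy in the gas phase.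

A continuum medium is the last thing to vary. Going from the gas phase to a conductor-like polarizable continuum model of toluene at B3LYP-D3(BJ)/def2-SVP, in electronic energy, raises the barrier, counted from the reactant at its lowest located minimum, by 1.1 kcal/mol, and going from the gas phase to the SMD (solvation model based on density) continuum model of toluene at B3LYP-D3(BJ)/def2-SVP, in electronic energy, raises the barrier, counted from the reactant at its lowest located minimum, by 1.9 kcal/mol. In the same way, going from the gas phase to a conductor-like polarizable continuum model of acetonitrile at B3LYP-D3(BJ)/def2-SVP, in electronic energy, raises the barrier, counted from the reactant at its lowest located minimum, by 2.1 kcal/mol, and going from the gas phase to the SMD (solvation model based on density) continuum model of acetonitrile at B3LYP-D3(BJ)/def2-SVP, in electronic energy, raises the barrier, counted from the reactant at its lowest located minimum, by 2.8 kcal/mol.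

So where does the step lead?

The step shows a 1.6 kcal/mol reaction energy in electronic energy between the minima at the two ends of the path at ωB97M-V/def2-TZVP//B3LYP-D3(BJ)/def2-SVP in the gas phase. It also has a -1.3 kcal/mol reaction energy in electronic energy between the minima at the two ends of the path at B3LYP-D3(BJ)/def2-SVP in the gas phase. The calculation adds a 1.4 kcal/mol reaction energy in electronic energy between the separate, relaxed molecules of the two sides at ωB97M-V/def2-TZVP//B3LYP-D3(BJ)/def2-SVP in the gas phase.

The blind forecast of -6.0 kcal/mol for the reaction energy in electronic energy between the separate, relaxed molecules of the two sides at ωB97M-V/def2-TZVP//B3LYP-D3(BJ)/def2-SVP in the gas phase lies 7.4 kcal/mol under the calculated value.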